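Which bonds change in the step below, and how large is its barrier? The step as drawn is `N#Cc1ccc([C@H:8]2[CH2:6][CH:1]=[N:3]2)cc1>>N#Cc1ccc(/[CH:8]=[N:3]/[CH:1]=[CH2:6])cc1`. As drawn, from left to right, this step is a four-electron ring opening of a 1-azetine.

The reactant `N#Cc1ccc([C@H:8]2[CH2:6][CH:1]=[N:3]2)cc1` has a para-cyanophenyl group directly on C8, the ring carbon that also carries one hydrogen and is the one stereocentre of the molecule. The neighbours of C8 in the ring are C6 and N3. C6 is a methylene carbon with two hydrogens and no substituent. C1, next to C6, carries one hydrogen and no substituent. N3 carries neither hydrogen nor substituent, and its two neighbours are C1 and C8. The ring is four-membered, made of three carbons and one nitrogen, and its one double bond is C1-N3. Every atom of this ring takes part in the bond changes. The cyano group stands para to C8 on the benzene ring, and neither that group nor the benzene ring changes any bond as drawn.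

The single bond C6-C8 breaks, and the ring opens. C6-C1 rises to a double bond, N3-C8 rises to a double bond, and C1-N3 drops to a single bond. The product `[CH2:6]=[CH:1]/[N:3]=[CH:8]/c1ccc(C#N)cc1` is an open chain with a double bond on each side of N3. C6 is now a methylene end, and C8 is no longer a stereocentre: it bears its hydrogen and the aryl group, and these stand on a new double bond, with the aryl group trans to C1 as drawn.

Barriers from the reactant at its lowest located minimum, in electronic energy, in the gas phase, on geometries optimised at B3LYP-D3(BJ)/def2-SVP. 26.4 kcal/mol at B3LYP-D3(BJ)/def2-SVP, 25.0 kcal/mol at B3LYP-D3(BJ)/def2-TZVP: this step's barrier moves by -1.4 kcal/mol between the two. Its class, 328 steps computed alike, has a median of -1.3 kcal/mol for that change, with eight of ten from -1.7 kcal/mol to -0.7 kcal/mol: this step lies inside that span. What to allow for on a next step of this class computed alike: 0.6 kcal/mol around the barrier at B3LYP-D3(BJ)/def2-SVP with the class's median added, as in eight of ten or more of these steps. This step's own sum, 25.1 kcal/mol, misses its barrier at B3LYP-D3(BJ)/def2-TZVP by 0.1 kcal/mol: within the allowance.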